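`CC(=O)[C@@H:4]1[CH:2]=[CH:8][CH2:1][N:3]=[N:5]1`

C4-N5 and C1-N3 are the bonds that have to break in `CC(=O)[C@@H:4]1[CH:2]=[CH:8][CH2:1][N:3]=[N:5]1>>CC(=O)/[CH:4]=[CH:2]\[CH:8]=[CH2:1].[N:3]#[N:5]`. The step drawn here, read from left to right, is a retro-Diels-Alder loss of dinitrogen from a 3,6-dihydropyridazine to a diene. The left side is one molecule, a six-membered ring of C4, C2, C8, C1, N3 and N5, with double bonds at C2-C8 and N3-N5. C4 carries the acetyl group and one hydrogen, and it is the ring's stereocentre. C1 is a methylene group. The right side holds two molecules. One is dinitrogen, made of N3 and N5. The other is an open-chain methyl ketone whose carbonyl carbon is attached to the chain C4, C2, C8, C1. The new bonding lies between atoms already joined: C4-C2 rises to a double bond, C8-C1 rises to a double bond, N3-N5 rises to a triple bond, and C2-C8 drops to a single bond. C1 is now a methylene end. The C4-C2 double bond is drawn cis, with the acetyl group and C8 on the same side. The right side holds no stereocentre. One set of geometries, optimised at B3LYP-D3(BJ)/def2-SVP, serves both levels; a reaction energy is the difference between the separate, relaxed molecules of the two sides; electronic energies in the gas phase are used throughout. For this step the calculation gives a reaction energy of -35.2 kcal/mol at B3LYP-D3(BJ)/def2-SVP and of -41.2 kcal/mol at B3LYP-D3(BJ)/def2-TZVP, a shift of -6.0 kcal/mol. Over 345 counted steps of this class, shifts run from -6.6 kcal/mol to -5.5 kcal/mol in eight cases of ten, with a median of -6.1 kcal/mol; among those counted, this step lies inside that span. For a further step of this class, the estimate of the reaction energy at B3LYP-D3(BJ)/def2-TZVP is the value at B3LYP-D3(BJ)/def2-SVP less 6.1 kcal/mol, usually to within 0.6 kcal/mol (how far that span reaches from its median); that margin is on the change of level alone. Worked on this step, -35.2 kcal/mol less 6.1 kcal/mol makes -41.3 kcal/mol; at B3LYP-D3(BJ)/def2-TZVP the calculation gives -41.2 kcal/mol, 0.1 kcal/mol away, inside the margin.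

How often such an estimate holds was counted on some computed cases of the class; for further cases it may hold less often.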